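I begin with what is drawn: `C1C2=CC(=O)[C@H](C[CH:5]=[CH2:3])C[C@@]2([C@H](C(C=1)=O)C)C.[N+:4]([O-:8])#[C:6]C1CCCCC1>>C[C@@H]1[C@]2(C)C(C=CC1=O)=CC([C@@H](C2)C[C@H:5]1[O:8][N:4]=[C:6]([CH2:3]1)C1CCCCC1)=O`. I fix the atoms before anything else. The substrate is two fused six-membered rings, each with a ketone. One ring-fusion carbon bears a methyl group, and a carbon beside one ketone bears another. A ring carbon beside the other ketone carries the side chain: a methylene group, then C5, then the terminal C3, with a double bond between C5 and C3. The cyclohexyl nitrile oxide has its cyclohexyl ring on C6. C6 is triple-bonded to N4, and N4 is bonded to O8, with a formal plus on N4 and a formal minus on O8. In the product, C3-C6 is a new bond and C5-O8 is a new bond. The product has a new five-membered ring holding one oxygen and one nitrogen. There, C3-C5 is single, C6-N4 is double and N4-O8 is single. The rest of the substrate is drawn unchanged.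

This is a cycloaddition of a nitrile oxide to a terminal alkene.

Before I read any number, I go through the forecast. The forecaster was shown the drawings, the bonds that change, the method and what was asked, but no number. The forecaster reasoned that the methylene group would cut the alkene off from the dienone. The forecaster expected the alkene to behave like a simple monosubstituted olefin. The forecaster pictured an early transition state. The forecaster expected the carbon-carbon bond to be the more advanced of the two. The forecaster expected C5-O8 to stay the longer despite oxygen's smaller size. The forecaster thought the cost of bending the dipole would be partly repaid by early bond formation. The forecaster assumed the polar nitrile oxide could bind well to the large dienone. It reasoned that much of this binding would be lost when the dipole had to reorganise over the alkene. That loss should add to the barrier.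

Now I turn to the calculation. Energies and geometries were produced by OrbMol v2 (a neural network potential). The potential imitates ωB97M-V with def2-TZVPD. A small network trained on like steps at the potential's target DFT level corrected both geometries and energies. Gas-phase electronic energy is meant, counted from the partners' complex.

How high is the climb? It comes out as a barrier of 17.4 kcal/mol. The blind guess of 16.0 kcal/mol for the barrier turned out 1.4 kcal/mol too low. The barrier starts from a single arrangement and conformer of the partners, and a lower one may exist.

I commit to that and look at the whole reaction. The computation shows a -42.9 kcal/mol reaction energy between the path's two minima.

Next I need the bonds. The charges and the Wiberg bond orders stem from GFN2-xTB. I take the bonds of the two partners at the transition state, beginning with the alkene: I read C3-C5 with a bond order of 1.69 at the saddle. The nitrile oxide shows C6-N4 with a bond order of 2.11 and N4-O8 with a bond order of 1.36.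

Now the new carbon-carbon bond. The product has a C3-C6 separation of 1.50 Å at the product end of the path. For the saddle point I read C3-C6 with a bond order of 0.26 at the saddle and C3-C6 at 2.18 Å at the transition state. The guess of 2.21 Å for C3-C6 proved 0.03 Å too long.

The carbon-oxygen bond is the remaining question. The product has C5-O8 measuring 1.45 Å at the product end of the path. The calculation places C5-O8 with a bond order of 0.19 at the transition state and C5-O8 at 2.28 Å at the saddle. The guess of 2.40 Å for C5-O8 lay 0.12 Å too long.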